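Start with the groups that sit next to the moving part: in each drawing a benzene ring carrying a fluorine faces a fused pair of rings across the axis. You see this in molecule A, `C1N(c2ccc(-c3c4[n:4]([n:7]c3)[c:8](-[c:9]3[cH:10]c(cc[c:5]3[F:3])NC(c3cc(C(F)(F)F)ccc3)=O)[cH:1]cn4)cn2)CCN(C1)C`, and in molecule B, `OC[C@@H]1[C@H]([C@@H](O)[C@H](c2[cH:17][c:13](-[c:12]3[cH:18]ccc[c:16]3[F:11])[c:15]3n2ncnc3N)O1)O`. What moves? The step, each time, is the passage of two joined aromatic rings through a common plane. The drawings part ways at the other end of that bond: in molecule A the axis leaves C8 of a pyrimidine ring fused to a pyrazole ring, and in molecule B it leaves C13 of a pyrrole ring fused to a triazine ring. The geometries and energies stem from OrbMol v2 (a neural network potential).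

Read the rim of the first drawing, and keep N7 in view, bonded to N4 inside the pyrazole ring. Of the four atoms beside the axis of molecule A, N4 belongs to a fused ring, C1 bears a hydrogen, C5 bears a fluorine and C10 bears a hydrogen. Which atoms meet as the rings turn? Going through the plane brings N4 of molecule A past C10 and C1 past C5. How far do they turn? At the top of the barrier the angle between the two ring planes of molecule A comes to 0°; it is about 45° in the starting form and about 45° in the final form. Now follow H10, which sits on C10 and swings toward the pyrazole ring. Where N4 of molecule A passes C10, the nearest approach is N7···H10 at 2.01 Å. On the far side, H1 sits on C1 and F3 sits on C5. Where C1 of molecule A passes C5, H1···F3 closes to 1.98 Å at the top of the barrier. And the axis itself? C8-C9 of molecule A reads 1.49 Å at the top of the barrier, against 1.48 Å in the starting form and 1.48 Å in the final form. What does this passage cost you? Barriers start from the first minimum, in gas-phase electronic energy. The rotation passes through a saddle point 3.7 kcal/mol above the start for molecule A. Each barrier comes from one starting conformer only. The end of molecule A lies at 0.2 kcal/mol against the start, which counts as level. The potential stands in for ωB97M-V in def2-TZVPD.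

Turn to the second drawing, where C15 is bonded to the ring carbon holding the amino group. Of the four atoms beside the axis of molecule B, C15 belongs to a fused ring, C17 bears a hydrogen, C16 bears a fluorine and C18 bears a hydrogen. Which atoms face each other here? At the top of the barrier C16 of molecule B faces C17 and C18 faces C15. How far does this pair of rings turn? The twist of one ring against the other of molecule B moves from about 55° through 20° at the top of the barrier to about 55°. Keep F11 on C16 and H17 on C17 in view. At the top of the barrier, where C16 of molecule B meets C17, F11···H17 is down to 2.13 Å. Here the turn crosses a saddle point 12.8 kcal/mol above the start for molecule B. The end minus the start of molecule B comes to 0.3 kcal/mol, and the two count as level. Each molecule has a single located saddle point here, and others may exist.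

Which of the two has the lower top? Molecule A passes over a barrier 9.1 kcal/mol lower than that of molecule B. Before you lean on that gap, look beyond the axis: molecule A carries an amide on its benzene ring and a methylpiperazine on a pyridine ring, and molecule B carries a sugar ring on its pyrrole ring. These molecules differ in more than the groups next to the axis.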